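Two methyl groups sit on the furan ring of `C[c:7]1o[c:6](C)[cH:4][cH:5]1`, one on C6 and one on C7. Each of these carbons is also bonded to the ring oxygen, and C4 and C5, which carry hydrogen, complete the five-membered ring. The partner `O=C[CH:2]=[CH2:8]` has a carbon-carbon double bond with two distinct ends: C8 is a bare methylene end, and C2 carries the aldehyde group.

Which bonds have to change? The whole reaction is `C[c:7]1o[c:6](C)[cH:4][cH:5]1.O=C[CH:2]=[CH2:8]>>C[C@@:7]12O[C@@:6](C)([CH:4]=[CH:5]1)[C@@H:2](C=O)[CH2:8]2`. C7-C8 and C6-C2 form, C4-C5 rises to a double bond, and C7-C5, C4-C6 and C8-C2 each drop to a single bond. No bond breaks outright. The methyl groups stay on their carbons, and the aldehyde group stays on C2. In the drawn product, a six-membered carbon ring runs through C2, C8, C7, C5, C4 and C6, and the oxygen bridges C6 and C7.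

Does this leave a choice? The bonds are the same on both paths, and the fork lies in the orientation of the aldehyde group relative to the furan ring. One path is endo and leads to `C[C@:7]12[CH:5]=[CH:4][C@:6](C)(O1)[C@@H:2](C=O)[CH2:8]2`; the other is exo and leads to `C[C@@:7]12[CH:5]=[CH:4][C@@:6](C)(O1)[C@@H:2](C=O)[CH2:8]2`. The two drawn products have the same connections and differ in the handedness at C6 and C7 relative to C2. In both transition states the aldehyde's carbonyl group is s-cis to the reacting C8-C2 double bond, and in each the reacting atoms form a ring of six atoms.

Which of the two should lie lower? From the structures one would expect each new bond to meet a methyl group, since C6 and C7 already carry one. The forecaster reasoned that the aldehyde group would tell the two paths apart. The forecaster pictured that group on the endo path close to the methyl group on C6. On the exo path that contact should be relieved. The forecaster judged that any overlap of the carbonyl group with the ring would be weak, and that repulsion between groups would dominate. The forecaster expected that the exo path would have the lower barrier, and it guessed a figure for the gap.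

Unless something else is named, an energy here is an electronic energy at ωB97M-V/def2-TZVP on geometries from B3LYP-D3(BJ)/def2-SVP in the gas phase, and a barrier is counted from the separated molecules. On the order of the two barriers, the blind forecast that the exo path would have the lower barrier does not hold: the barrier in electronic energy above the separated molecules at ωB97M-V/def2-TZVP//B3LYP-D3(BJ)/def2-SVP in the gas phase on the endo path, 16.3 kcal/mol, is lower than that on the exo path, 17.4 kcal/mol. The blind forecast of 1.5 kcal/mol for the gap by which the exo path would lie below the other, both barriers taken in electronic energy above the separated molecules at ωB97M-V/def2-TZVP//B3LYP-D3(BJ)/def2-SVP in the gas phase, came out 2.6 kcal/mol too large.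

Where does that leave the two paths? The endo path is favoured over the exo path, of the paths computed, and the barrier in electronic energy above the separated molecules at ωB97M-V/def2-TZVP//B3LYP-D3(BJ)/def2-SVP in the gas phase of the exo path lies 1.1 kcal/mol above that of the endo path.

Now the transition states themselves. Bond orders are Wiberg bond orders in the IAO basis and charges are IAO charges, at B3LYP-D3(BJ)/def2-SVP. The transition state is central in both paths.

How do the two forming bonds stand on each path? Start with the endo path: C6-C2 at the endo transition state, 2.58 Å, is longer than C7-C8, 1.88 Å, and at the endo transition state, C7-C8 is further along than C6-C2. Then the exo path: C7-C8 at the exo transition state, 1.88 Å, is shorter than C6-C2, 2.56 Å, and at the exo transition state, C6-C2 is less advanced than C7-C8.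

The two saddle points can now be set side by side, distances and charges at once: the two paths are about the same in the C7-C8 distance, the C6-C2 distance, the charge on C7, the charge on C6, the charge on C8 and the charge on C2, all at the transition state.

What of the two products, measured from the starting molecules? The reaction energy in electronic energy between the separate, relaxed molecules of the two sides at ωB97M-V/def2-TZVP//B3LYP-D3(BJ)/def2-SVP in the gas phase on the endo path, -13.1 kcal/mol, and that on the exo path, -13.5 kcal/mol, are about the same.

A second pair of barriers remains: the barrier in electronic energy above the separated molecules at B3LYP-D3(BJ)/def2-SVP in the gas phase on the exo path, 12.5 kcal/mol, is higher than that on the endo path, 11.4 kcal/mol.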